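How high is the barrier of this step, when one saddle point can be quoted as so many different numbers?

Look at what sits on the reacting atoms in `CC(=O)[CH:5]=[N+:4]=[N-:3].c1ccc([C:8]#[CH:9])nc1>>CC(=O)[C@H:5]1[N:4]=[N:3][CH:9]=[C:8]1c1ccccn1`. C5 carries a hydrogen and the acetyl group, and it is joined to N4, which is joined to N3. In the other partner, C8 carries the pyridine ring, through the ring carbon next to the ring nitrogen, and C9 carries a hydrogen. C5-C8 and N3-C9 are the two new bonds, and they close a ring of five atoms. C5-N4 drops to a single bond, and C8-C9 drops from a triple to a double bond. The step drawn here, read from left to right, is a 1,3-dipolar cycloaddition of a diazo compound to an alkyne.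

The forecaster reasoned that the acetyl group would leave the carbon end of the diazo compound short of electrons. It reasoned that the pyridyl group should pull only mildly on the alkyne, so that the pairing should be weakly polarized. The forecaster expected no dramatic lowering of the barrier. It expected a strongly exothermic step. It reasoned that the saturated carbon in the new ring should limit the gain, and it expected the lost conjugation between the acetyl group and C5 to trim it further.

Now for numbers. For everything that comes now, the level is ωB97M-V/def2-TZVP//B3LYP-D3(BJ)/def2-SVP in the gas phase, the energies are given in electronic energy and a barrier is counted from the separated molecules, unless something else is named. Counted that way, the calculation puts the step at a 16.6 kcal/mol barrier at ωB97M-V/def2-TZVP//B3LYP-D3(BJ)/def2-SVP in the gas phase, in electronic energy, above the separated molecules. On the barrier, the blind forecast of 17.5 kcal/mol for the barrier in electronic energy above the separated molecules at ωB97M-V/def2-TZVP//B3LYP-D3(BJ)/def2-SVP in the gas phase was 0.9 kcal/mol too high, which counts as a hit.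

Now walk through the kinds of energy. Zero-point energy comes in with a 17.4 kcal/mol barrier at ωB97M-V/def2-TZVP//B3LYP-D3(BJ)/def2-SVP in the gas phase, in electronic energy with zero-point energy, above the separated molecules. Then comes enthalpy, with a 17.0 kcal/mol barrier at ωB97M-V/def2-TZVP//B3LYP-D3(BJ)/def2-SVP in the gas phase, in enthalpy, above the separated molecules. Free energy appears as a 30.1 kcal/mol barrier at ωB97M-V/def2-TZVP//B3LYP-D3(BJ)/def2-SVP in the gas phase, in free energy (harmonic, 1 atm), above the separated molecules. In the treatment after Grimme, each vibration's entropy lies between that of a harmonic oscillator and that of a free rotor, the softer the vibration the closer to the rotor, while zero-point energy and enthalpy stay harmonic. That treatment yields a 31.1 kcal/mol barrier at ωB97M-V/def2-TZVP//B3LYP-D3(BJ)/def2-SVP in the gas phase, in free energy (low modes after Grimme, 1 atm), above the separated molecules. The standard state comes next, with a 28.2 kcal/mol barrier at ωB97M-V/def2-TZVP//B3LYP-D3(BJ)/def2-SVP in the gas phase, in free energy (harmonic, 1 M), above the separated molecules. Both choices at once yield a 29.2 kcal/mol barrier at ωB97M-V/def2-TZVP//B3LYP-D3(BJ)/def2-SVP in the gas phase, in free energy (low modes after Grimme, 1 M), above the separated molecules.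

So far every count began at the separated molecules. Taking the other start, the computed climb is a 23.2 kcal/mol barrier at ωB97M-V/def2-TZVP//B3LYP-D3(BJ)/def2-SVP in the gas phase, in electronic energy, above the complex of the two partners. The complex serves as a zero for free energy too, with a 25.1 kcal/mol barrier at ωB97M-V/def2-TZVP//B3LYP-D3(BJ)/def2-SVP in the gas phase, in free energy (harmonic, 1 M), above the complex of the two partners.

How far apart do the two zeros lie? Counted from the complex of the two partners the barrier in electronic energy at B3LYP-D3(BJ)/def2-SVP in the gas phase is 8.4 kcal/mol higher than counted from the separated molecules. The depth of the complex is no sharp number here: in a double-zeta basis close partners borrow each other's basis functions, and that lowers both the complex and the transition state by a few kcal/mol against the separated molecules.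

Where does the step lead? The path has a reaction energy of -45.2 kcal/mol at ωB97M-V/def2-TZVP//B3LYP-D3(BJ)/def2-SVP in the gas phase, in electronic energy, between the minima at the two ends of the path. The geometry level has a reaction energy of -41.8 kcal/mol at B3LYP-D3(BJ)/def2-SVP in the gas phase, in electronic energy, between the minima at the two ends of the path. The two sides have a reaction energy of -52.5 kcal/mol at ωB97M-V/def2-TZVP//B3LYP-D3(BJ)/def2-SVP in the gas phase, in electronic energy, between the separate, relaxed molecules of the two sides. The blind forecast of -44.0 kcal/mol for the reaction energy in electronic energy between the separate, relaxed molecules of the two sides at ωB97M-V/def2-TZVP//B3LYP-D3(BJ)/def2-SVP in the gas phase was 8.5 kcal/mol too high.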